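`C1CN([C@H:4](C)[C:6]([N:3]2[CH2:7][CH2:8][C:2]([CH3:1])([CH2:9][CH2:10]2)[CH3:5])=O)CCN1S(c1ccc(C(C)(C)C)cc1)(=O)=O`

The rings here sit in a chain: a benzene ring with a tert-butyl group on it, a sulfonyl link from that ring to a piperazine nitrogen, then from the far piperazine nitrogen a bridge through C4, which carries a methyl group, to the carbonyl carbon C6, and from C6 an amide bond to N3 of a piperidine ring.

`C1CN([C@H:4](C)[C:6]([N:3]2[CH2:7][CH2:8][C:2]([CH3:1])([CH2:9][CH2:10]2)[CH3:5])=O)CCN1S(c1ccc(C(C)(C)C)cc1)(=O)=O`

No bond forms or breaks: this is a piperidine ring leaving its chair. The moving atoms are C7, C8, C2, C9, C10 and N3, the whole piperidine ring, and the piperazine and benzene rings lie outside that part. The source of the structures and energies is OrbMol v2 (a neural network potential). C2 sits across the ring from N3 and holds both methyl groups, C1 and C5, while C7 and C10 are the ring methylene carbons flanking N3. The acyl group on N3 stays outside the ring, joined through C6.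

The drawing leaves things open. Which methyl on C2 is axial at the start? What shape does the ring reach past the top? How deep is the pucker at each point? Does N3 stay flat, and what happens to the twist about C6-N3?

The chair is the one in which C1 on C2 is axial and C5 on C2 is equatorial. The path starts from this chair, which need not be the lower one. The ring begins as a chair and ends as a twist-boat. In the chair the total pucker of the ring is 0.55 Å, at the top 0.59 Å, in the twist-boat 0.74 Å. The total of the bond angles around N3 goes from about 360° in the chair to 360° at the top and to about 360° in the twist-boat. The twist about C6-N3 (zero when flat) is about 0° at the top.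

The potential was built to copy ωB97M-V in def2-TZVPD. On to the energies, read along the same path.

Gas-phase electronic energy is meant, counted from the starting form. The ring crosses a barrier of 9.8 kcal/mol.

The path started from one initial conformer. The second minimum sits 5.8 kcal/mol above the first. The twist-boat faces a return barrier of 4.0 kcal/mol.

The other chair lies beyond this step and was not computed.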